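What could the forecaster see? Only the drawn structures, the list of bonds that change, the method and the medium. It saw no geometry of the saddle point and no energy.

What do the structures say? The reactant is `C[C:9]([N:5](O)[C:3]#N)=[C:6](C)C`, and the product is `C/[C:9](=[N:5]\O)[C:6](C)(C)[C:3]#N`. In the reactant the cyano carbon C3 is bonded to N5, which also bears a hydroxyl group. N5 is bonded to C9, and C9 is doubly bonded to C6, which bears two methyl groups. In the product C3 is bonded to C6. Between the two pictures N5-C3 breaks and C6-C3 forms. C6-C9 drops to a single bond, and C9-N5 rises to a double bond. The four reacting atoms form a ring of four at the transition state.

How did the forecaster picture that transition state? The forecaster pictured a bridged arrangement, with C3 bound weakly to both N5 and C6. It reasoned that the cyano group is small and linear and could carry negative charge. The forecaster thought that matching positive charge would spread over N5, C9 and C6. The hydroxyl group and the methyl groups were expected to support that positive charge. Both partial bonds should therefore be stretched, in the forecaster's view. The forecaster expected N5-C3 to be the shorter of the two, because it reasoned that the cyano group would leave nitrogen before being seated on C6. On placement the forecaster judged that the transition state would be central.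

What did it think about the height? The forecaster reasoned that charge separation with no solvent to support it should be costly. It expected the cost to stay within bounds.

What does the saddle point look like in the calculation? The geometry there shows lengths of 1.47 Å for N5-C3 and 1.97 Å for C6-C3 at the transition state.

How are the bonds and charges described? A word on definitions: charges are IAO charges and bond orders are Wiberg bond orders in the IAO basis, at B3LYP-D3(BJ)/def2-SVP on the data set's geometries. The calculation gives a bond order of 0.90 for N5-C3 at the transition state and a bond order of 0.42 for C6-C3. The frame shows a bond order of 1.21 for C6-C9 and a bond order of 1.42 for C9-N5. The calculation puts 0.11 e on C3, -0.05 e on C6 and 0.06 e on N5.

How far has each bond come? On the shares: N5-C3 has made 16% of its change in bond order, and C6-C3 has made 41% of its change in bond order. On the two compared: C6-C3 is further along than N5-C3 at the transition state. The forecaster's guess that the cyano group would leave nitrogen before being seated on C6 does not hold. On the average: the two forming and breaking bonds have made 29% of their change in bond order on average at the transition state.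

How are the energies counted? By this convention: barriers are counted from the reactant as the data set optimised it on its own; unless something else is named they are given in electronic energy, in the gas phase, at B3LYP-D3/TZVP. Bond orders and charges are ours, at B3LYP-D3(BJ)/def2-SVP on the geometries of the RGD1 data set; the energies are that set's own, at B3LYP-D3/TZVP; the set assigned the saddle point to this reaction with a trained classifier, and it reports no path followed from it at a DFT level. The data set lists this step in the opposite direction: the side told here as the reactant is the one that it lists as the product, and the barrier told here is counted from the data set's own energies of the saddle point and of that side.

How high is the climb? The calculation gives a barrier of 47.1 kcal/mol in electronic energy at B3LYP-D3/TZVP in the gas phase (above the reactant as the data set optimised it on its own).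

Where does the product stand? The calculation gives a reaction energy in electronic energy at B3LYP-D3/TZVP in the gas phase (between the molecules of the two sides, each as the data set optimised it on its own) that comes to -23.1 kcal/mol.

And the way back? For the reverse reaction the calculation gives a reverse barrier of 70.2 kcal/mol in electronic energy at B3LYP-D3/TZVP in the gas phase (above the product as the data set optimised it on its own).

What became of the forecast, item by item? On the breaking bond: the blind forecast of 2.00 Å for N5-C3 at the transition state came out 0.53 Å too long. On the forming bond: the forecast of 2.20 Å for C6-C3 came out 0.23 Å too long. On the placement of the saddle point: the blind forecast that the transition state would be central does not hold: the transition state is early. On the barrier: the blind forecast of 32.0 kcal/mol for the barrier in electronic energy at B3LYP-D3/TZVP in the gas phase (above the reactant as the data set optimised it on its own) came out 15.1 kcal/mol too low.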